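Read as drawn, the reacting atoms lie on a two-carbon chain that carries an ether oxygen at one end and selenium at the other: `CC(C)O[CH2:8][CH2:1][Se@:9](C)=[O:5]>>CC(C)O[CH:8]=[CH2:1].C[Se:9][OH:5]`. As drawn, from left to right, this step is a selenoxide syn elimination.

The starting molecule, `CC(C)O[CH2:8][CH2:1][Se@:9](C)=[O:5]`, is an open chain, and no atom in it is drawn with a formal charge. C8 bears the ether oxygen, whose other partner is an isopropyl group. C8 also bears two hydrogens, and H8 is the one of these that moves. C1 is a methylene carbon bonded to C8 and to Se9. Se9 bears three groups: C1, a methyl group and O5, to which it is drawn with a double bond. The drawing also specifies the configuration at Se9. Along the chain, the atoms run C8, C1, Se9, O5, which places H8 on one end of this four-atom stretch and O5 at the other end. The isopropyl group, the ether oxygen and the methyl group on selenium stand outside the list of bonds that change.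

Two bonds break, at neighbouring carbons. At C8, the H8-C8 bond breaks. At C1, the C1-Se9 bond breaks. One bond forms, and it lies at the far end of the stretch: H8-O5 is the new bond. Between the two carbons, C8-C1 rises to a double bond, and at selenium, Se9-O5 drops to a single bond.

One molecule gives two. The first is `[CH2:1]=[CH:8]OC(C)C`, in which the new carbon-carbon double bond joins C8, still holding the ether oxygen and one hydrogen, to a terminal methylene at C1. The second is `C[Se:9][OH:5]`, in which selenium bears the methyl group and a hydroxyl group made of O5 and the former H8.

Both barriers count from the reactant at its lowest located minimum, at B3LYP-D3(BJ)/def2-SVP in the gas phase, with geometries and harmonic frequencies of that level; in this class one molecule passes through the saddle point. The energy that vibrations keep at absolute zero, the zero-point energy, differs between starting point and saddle point: that difference is added. A correction of -3.5 kcal/mol leads from 22.9 kcal/mol in electronic energy to 19.4 kcal/mol with zero-point energy. Over 69 counted reactions of the class: a median of -3.6 kcal/mol, -3.9 kcal/mol to -3.3 kcal/mol for four in five. Among these reactions a correction of -3.6 kcal/mol brought the electronic barrier to the one with zero-point energy, within a margin of 0.3 kcal/mol, in at least four cases in five. For this reaction the median correction gives 19.3 kcal/mol, the computed barrier 19.4 kcal/mol: a gap of 0.1 kcal/mol, inside the margin. This step's electronic barrier is better taken from ωB97M-V/def2-TZVP, which on the same geometries gives 32.1 kcal/mol.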